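`C1CCC(C[C@:1]2([Cl:9])[N:3]=[N:5]2)C1`

Look at what sits on C1 in the reaction as drawn: `C1CCC(C[C@:1]2([Cl:9])[N:3]=[N:5]2)C1>>C1CCC(C[C:1][Cl:9])C1.[N:3]#[N:5]`. As drawn, from left to right, this step is a loss of dinitrogen from a diazirine to a carbene.

Start on the left, with `[Cl:9][C:1]1(CC2CCCC2)[N:3]=[N:5]1`. What does C1 bear? Four bonds, and you can name each one: to the chlorine atom Cl9, to a methylene group, to N3 and to N5. No hydrogen stands on C1. And where does the methylene group lead? Its other bond runs to a cyclopentane ring. That ring has five carbons, and none of its bonds is among those that change. What about the nitrogens? N3 and N5 are bonded to each other and to C1, and to nothing else. The diazirine ring has three members, two nitrogens and one carbon, and the link between the two nitrogens is drawn as a double bond.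

Now read across the arrow. Which bonds change? Two bonds break, C1-N3 and C1-N5, and with them the ring of the reactant is gone. N3-N5 is drawn as a double bond on the left and as a triple bond on the right: these two atoms leave as a separate molecule of dinitrogen, `N#N`. The other product is `[Cl:9][C:1]CC1CCCC1`. What does C1 bear now? Count with me: Cl9 and the methylene group, two neighbours where the reactant had four. The cyclopentane ring stands on the right as it stands on the left.

Geometries from B3LYP-D3(BJ)/def2-SVP; on them electronic energies in the gas phase, barriers from the reactant at its lowest located minimum. At B3LYP/def2-SVP this step's barrier is 37.2 kcal/mol, at B3LYP-D3(BJ)/def2-SVP 36.3 kcal/mol: a move by -0.9 kcal/mol. Of its class 53 steps are computed alike: for them that move has a median of -0.3 kcal/mol, and eight of ten lie between -0.9 kcal/mol and +0.6 kcal/mol: this step lies at the lower edge of that span. Between B3LYP/def2-SVP and B3LYP-D3(BJ)/def2-SVP the class's median move is small, -0.3 kcal/mol: on a next step of this class computed alike it is the allowance that counts: 0.9 kcal/mol around the barrier at B3LYP/def2-SVP with the median added, as in eight of ten or more of these steps. For this step the sum is 36.9 kcal/mol and the barrier at B3LYP-D3(BJ)/def2-SVP 36.3 kcal/mol: 0.6 kcal/mol apart, within the allowance; without the median added the miss is 0.9 kcal/mol; this step is itself among the 53 steps counted.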